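`[CoH:1]<-1(<-[C-:2]#[O+])(<-[CH:5](=[CH2:3]1)[C@@]1(O)[C@H]([C@@H](O[C@@H]1CO)n1cnc2c(ncnc12)N)O)(<-[C-]#[O+])<-[C-]#[O+]`

Our organic partner is an adenosine that carries a vinyl group on a sugar-ring carbon, the one that also holds a hydroxy group, and this vinyl group sits side-on on cobalt through C5 and C3. Here is the cobalt hydride with its vinyl adenosine, before and after: `[CoH:1]<-1(<-[C-:2]#[O+])(<-[CH:5](=[CH2:3]1)[C@@]1(O)[C@H]([C@@H](O[C@@H]1CO)n1cnc2c(ncnc12)N)O)(<-[C-]#[O+])<-[C-]#[O+]>>[Co:1](<-[C-:2]#[O+])(<-[C-]#[O+])([CH2:3][CH2:5][C@]1([C@@H](O)[C@@H](O[C@@H]1CO)n1c2ncnc(N)c2nc1)O)<-[C-]#[O+]`. The change drawn is an insertion of an alkene into a cobalt-hydrogen bond that gives the linear alkyl. At the start Co1 carries three carbon monoxide ligands, and H1 completes the set around the metal. The adenine stays on the sugar carbon beside the ring oxygen, the hydroxymethyl group stays on the other carbon beside that oxygen, and the whole nucleoside rides along at the end of the vinyl group. H1 is the atom to watch as it travels from the metal to the vinyl carbon. C5-H1 forms while Co1-H1 and Co1-C5 turn into an agostic contact. The source of the structures and energies is a neural network potential named OrbMol v2; OrbMol v2 imitates ωB97M-V/def2-TZVPD, and a small network taught at that level on like steps corrected both geometries and energies.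

The drawing leaves several matters open. Which spin state does the complex take? How far did the search over arrangements and reactive groups go? How does the alkene sit against the cobalt-hydrogen bond? Where does C2 go relative to H1? Does H1 part from the metal entirely at the end? What does the climb cost, and does the end lie above or below the start?

Begin with the electronic setup. All three points were calculated as singlets. One arrangement of the ligands was computed, and no other reactive group of the molecule was examined. Next comes the layout around the metal. At the start the alkene lies across the line from Co1 to H1, and at the transition state it is still partly turned. On Co1, C2 starts opposite H1, and at the end it stands beside H1.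

Now follow the moving hydrogen through the step. C5-H1 is 1.64 Å at the saddle point and 1.17 Å after the step. Before the step Co1-H1 is 1.47 Å, at the transition state 1.49 Å, after the step 1.74 Å. Before the step Co1-C5 is 2.07 Å, at the saddle point 2.10 Å, after the step 2.22 Å. At the end H1 and C5 are held by Co1 in an agostic contact that is not drawn. The remaining atoms of the vinyl group and the carbon monoxide ligand come after that. C5-C3 reads 1.41 Å at the saddle point, against 1.39 Å before the step and 1.50 Å after the step. At the transition state Co1-C3 is 2.04 Å, after the step 1.96 Å. Co1-C2 goes from 1.85 Å through 1.79 Å in the transition state to 1.78 Å. Two angles complete the picture of the middle geometry. The angle C3-Co1-H1 measures 84° at the saddle. At the transition state the angle Co1-H1-C5 comes to 84°.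

That leaves the energies. The zero is the starting minimum, with gas-phase electronic energy. The climb to the saddle point is a 9.0 kcal/mol barrier. The path started from one initial conformer. The end lies at -0.1 kcal/mol against the start, which counts as level. One note belongs beside these figures. The electronic energies hold no zero-point energy, while a hydrogen moves in this step.

Which carbon ends on cobalt was set by the drawing and not found by the calculation.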